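What a forecaster has before it here is the drawn step: `COC(=O)[N:5]=[N+:8]=[N-:7].CC[CH:6]=[C:3](C)C>>CC[C@H:6]1[N:5](C(=O)OC)[N:8]=[N:7][C:3]1(C)C`. The structures and the list of changing bonds are open to it, along with the level and the medium, while every computed energy, length and charge stays closed. The step drawn here, read from left to right, is a 1,3-dipolar cycloaddition of an azide to an alkene. Partner A is `COC(=O)[N:5]=[N+:8]=[N-:7]`, which bears N5, N7 and N8, and partner B is `CC[CH:6]=[C:3](C)C`, which bears C3 and C6.

The drawing can be read directly. In partner A, N5 carries the ester group and is bonded to N8, and N8 is bonded to the terminal N7. N8 bears the formal positive charge and N7 the formal negative charge. In partner B, C6 carries an ethyl group and a hydrogen, C3 carries two methyl groups, and a double bond joins the two carbons. Two bonds form, N5-C6 and N7-C3. The product ring holds five atoms: N5, N8, N7, C3 and C6. In that ring C6-C3 drops to a single bond and N5-N8 drops to a single bond, and the drawing shows a double bond between N8 and N7. The ester group remains on N5, now a ring atom.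

From these structures alone the forecaster reasoned about the barrier, the two forming bonds and the position of the transition state. The forecaster thought that the alkyl groups of partner B would make the alkene electron-rich and would help the addition. It reasoned that the two methyl groups on C3 would work against the addition. The forecaster judged the climb from the complex of the two partners by balancing these two influences. On the bonds, the forecaster argued that C3 would stabilise partial positive charge better than C6. It mistook N7 for the more nucleophilic end of partner A; in an azide that end is the substituted nitrogen, here N5. The forecaster thought that the ester group on N5 would draw electron density away and would favour an uneven closure. The forecaster concluded that N7-C3 would be the shorter forming bond at the transition state and that N5-C6 would remain the longer one. It expected both bonds to stay extended, since the carbons should pyramidalize only slightly at that point. On position, the forecaster reasoned that ring formation would release much energy and that this should place the transition state early.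

The calculation takes up these points in turn. Along the path the bonds change in one stage, and the saddle point on that path carries a single imaginary frequency of 280i cm-1. There the reacting atoms form a ring of five atoms. The optimised structure has an N5-C6 distance of 2.26 Å at the transition state. The forecast of 2.42 Å for N5-C6 was 0.16 Å too long. Across the ring stands an N7-C3 distance of 2.09 Å. The forecast of 2.20 Å for N7-C3 was 0.11 Å too long, which counts as a hit. For comparison, the closed ring has an N5-C6 distance of 1.47 Å at the product end of the path and an N7-C3 distance of 1.50 Å.

Distances are one measure of progress, and electron sharing is another. By bond order is meant the Wiberg bond order in the IAO basis, by charge the IAO charge, at B3LYP-D3(BJ)/def2-SVP. The saddle point has N5-C6 with a bond order of 0.27 at the transition state and N7-C3 with a bond order of 0.37. Among the bonds already present in the partners, the same structure holds N5-N8 with a bond order of 1.33, C6-C3 with a bond order of 1.47 and N8-N7 with a bond order of 2.11. Scaled to the ring as drawn, N5-C6 has covered 28% of the way to its product bond order, and N7-C3 has covered 39% of the way to its product bond order. On average the two forming bonds stand at 34% of their change in bond order; the blind forecast that the transition state would be early holds: this is an early transition state.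

The frontier orbitals of the separate partners come next. One pairing involves the HOMO of partner B at -6.3 eV at B3LYP-D3(BJ)/def2-SVP and the LUMO of partner A at -1.5 eV at B3LYP-D3(BJ)/def2-SVP. The reverse pairing involves the HOMO of partner A at -8.2 eV at B3LYP-D3(BJ)/def2-SVP and the LUMO of partner B at 0.6 eV at B3LYP-D3(BJ)/def2-SVP. The gap from the HOMO of partner B to the LUMO of partner A at B3LYP-D3(BJ)/def2-SVP, 4.8 eV, is smaller than the gap from the HOMO of partner A to the LUMO of partner B at B3LYP-D3(BJ)/def2-SVP, 8.8 eV. Across the forming bonds, partner A has taken up 0.20 e of charge at the transition state, and partner B has given up 0.20 e of charge at the transition state.

The energies remain. Unless something else is named, barriers are counted from the complex of the two partners and given in electronic energy, in the gas phase, at ωB97M-V/def2-TZVP//B3LYP-D3(BJ)/def2-SVP. The overall step comes with a -29.3 kcal/mol reaction energy at ωB97M-V/def2-TZVP//B3LYP-D3(BJ)/def2-SVP in the gas phase, in electronic energy, between the minima at the two ends of the path. The climb can be divided between the two partners and their contact at the saddle point. The 25.4 kcal/mol of electronic energy to distort partner A, the 9.6 kcal/mol of electronic energy to distort partner B and the electronic interaction energy of -22.4 kcal/mol between them add up to the barrier of 12.6 kcal/mol in electronic energy above the separated molecules at B3LYP-D3(BJ)/def2-SVP in the gas phase. The height that this step presents in the calculation is a barrier of 24.3 kcal/mol at ωB97M-V/def2-TZVP//B3LYP-D3(BJ)/def2-SVP in the gas phase, in electronic energy, above the complex of the two partners. The blind forecast of 22.0 kcal/mol for the barrier in electronic energy above the complex of the two partners at ωB97M-V/def2-TZVP//B3LYP-D3(BJ)/def2-SVP in the gas phase was 2.3 kcal/mol too low.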